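In `CC(C)(C)[C:8]1=[C:5](C(F)(F)F)[N:1](C)[C:6](=[O:7])[C:2]1=O>>CC(C)(C)[C:8](=[C:2]=O)/[C:5](C(F)(F)F)=[N:1]/C.[C-:6]#[O+:7]`, C8 carries a tert-butyl group, C5 a trifluoromethyl group and N1 a methyl group, while C6 and C2 are both carbonyl carbons, the oxygen on C6 being O7. The step drawn here, read from left to right, is a loss of carbon monoxide from a pyrrole-2,3-dione to an imidoylketene. The reactant, `C[N:1]1[C:6](=[O:7])[C:2](=O)[C:8](C(C)(C)C)=[C:5]1C(F)(F)F`, is a five-membered ring of four carbons and one nitrogen. In it, N1 is bonded to C5 and C6, C6 to C2 and C2 to C8, and a double bond joins C8 to C5. The product side holds two separate molecules. One is carbon monoxide, `[C-:6]#[O+:7]`, made up of C6 and O7, drawn with a negative formal charge on C6 and a positive formal charge on O7. The other is the open-chain imidoylketene `C/[N:1]=[C:5](/[C:8](=[C:2]=O)C(C)(C)C)C(F)(F)F`, whose backbone is the sequence N1, C5, C8, C2, with the methyl group at one end and the oxygen of C2 at the other. Two bonds break, N1-C6 and C6-C2, and both end at C6. The product side has no bond between atoms that were unbonded on the reactant side. In the drawing, N1-C5 rises to a double bond, C2-C8 rises to a double bond, C8-C5 drops to a single bond and C6-O7 rises to a triple bond. C2 is the central carbon of the ketene unit, double-bonded to both C8 and its oxygen, and N1 has two neighbours, C5 and the methyl carbon. By reaction energy is meant the difference between the separate, relaxed molecules of the two sides; one set of geometries, optimised at B3LYP-D3(BJ)/def2-SVP, serves both levels; the energies are electronic, in the gas phase. For this step the calculation gives a reaction energy of 34.6 kcal/mol at B3LYP-D3(BJ)/def2-SVP and of 24.3 kcal/mol at B3LYP-D3(BJ)/def2-TZVP, a shift of -10.3 kcal/mol. Among the 226 steps counted for this class, the median shift is -9.1 kcal/mol, with eight of ten between -9.6 kcal/mol and -8.5 kcal/mol; this step is among those counted and lies under that span. As to a further step of the class, the class's rule gives its reaction energy at B3LYP-D3(BJ)/def2-TZVP as the one at B3LYP-D3(BJ)/def2-SVP less 9.1 kcal/mol, with a margin of 0.6 kcal/mol (how far the span above reaches from its median); that margin is on the change of level alone. On this step: 34.6 kcal/mol less 9.1 kcal/mol gives 25.5 kcal/mol, where B3LYP-D3(BJ)/def2-TZVP gives 24.3 kcal/mol; the difference, 1.2 kcal/mol, is outside the margin.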